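`FC(F)(F)[N:1]1[C:4](c2ccccc2)=[CH:2][C:7](=[O:3])[C:6]1=[O:5]`

Bonds to track: N1-C6 and C6-C7, both at C6, in this reaction: `FC(F)(F)[N:1]1[C:4](c2ccccc2)=[CH:2][C:7](=[O:3])[C:6]1=[O:5]>>FC(F)(F)/[N:1]=[C:4](\c1ccccc1)[CH:2]=[C:7]=[O:3].[C-:6]#[O+:5]`. As drawn, from left to right, this step is a loss of carbon monoxide from a pyrrole-2,3-dione to an imidoylketene.

Reactant, `[O:3]=[C:7]1[CH:2]=[C:4](c2ccccc2)[N:1](C(F)(F)F)[C:6]1=[O:5]`: a five-membered ring of one nitrogen and four carbons, with two neighbouring carbonyl groups. N1 is bonded to C4 and C6 and carries the trifluoromethyl group. C4 carries the phenyl group and is double-bonded to C2, and C2 carries the one ring hydrogen. C7 stands between C2 and C6 and holds O3 as a ketone carbonyl. C6 is the amide carbonyl carbon, bonded to N1, C7 and O5.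

Product side, two molecules. One is `[O:3]=[C:7]=[CH:2]/[C:4](=[N:1]/C(F)(F)F)c1ccccc1`, an open chain running from N1 through C4 and C2 to C7 and O3, with the trifluoromethyl group on N1 at one end and the ketene unit at the other. The second is carbon monoxide, `[C-:6]#[O+:5]`, made of C6 and O5 alone, drawn with a formal negative charge on C6 and a formal positive charge on O5.

Bond changes: N1-C6 breaks and C6-C7 breaks, and the ring is gone. No new pair of atoms is bonded on the product side. N1-C4 rises to a double bond. C7-C2 rises to a double bond. C2-C4 drops to a single bond. C6-O5, drawn double in the ring, is drawn triple in carbon monoxide.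

The comparison is of electronic energies in the gas phase; reaction energies are differences between the separate, relaxed molecules of the two sides; only the level of the energy changes: the geometries are those of B3LYP-D3(BJ)/def2-SVP. At B3LYP/def2-SVP this step's reaction energy is 26.2 kcal/mol; at B3LYP-D3(BJ)/def2-SVP it is 29.6 kcal/mol, a shift of +3.4 kcal/mol. Over 226 counted steps of this class, the median shift is +3.9 kcal/mol, with eight of ten between +3.4 kcal/mol and +4.2 kcal/mol; among those counted, this step lies at the lower end of that span. For a further step of this class, the reaction energy at B3LYP-D3(BJ)/def2-SVP is estimated as the one at B3LYP/def2-SVP plus 3.9 kcal/mol, usually to within 0.5 kcal/mol, as far as that span reaches from the median; what the margin covers is the shift's spread among the counted steps, not the error of either level. Applied to this step, the rule turns 26.2 kcal/mol into 30.1 kcal/mol (plus 3.9 kcal/mol); at B3LYP-D3(BJ)/def2-SVP the calculation gives 29.6 kcal/mol, 0.5 kcal/mol away, inside the margin.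

How often such an estimate holds was counted on some computed cases of the class; for further cases it may hold less often.

This step's reaction energy is better taken from ωB97M-V/def2-TZVP, which on the same geometries gives +18.8 kcal/mol.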